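What happens to the barrier when two hydrogens pass from `[BH3-][NH3+]` to an imine and the aryl group on the imine nitrogen carries five fluorines in place of one? The pentafluorophenyl member runs as `[BH3-:9][NH3+:8].C[C:5](C)=[N:6]c1c(F)c(F)c(F)c(F)c1F>>[BH2:9][NH2:8].C[CH:5](C)[NH:6]c1c(F)c(F)c(F)c(F)c1F`, and the 2-fluorophenyl member starts from `C[C:5](C)=[N:6]c1ccccc1F` with the same partner. In the same step, H8 moves from N8 to N6 and H9 moves from B9 to C5: H8-N8 and B9-H9 break, H8-N6 and H9-C5 form, and C5-N6 drops to a single bond. The one change is the ring on N6, so the group that differs stands directly on an atom where a new bond forms. The pentafluorophenyl ring has fluorine on all five free ring carbons; the 2-fluorophenyl ring has it on one, next to the carbon bonded to N6.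

Does the barrier move, and which way? Does the hydrogen headed for N6 come further in one member than in the other? What about the hydrogen headed for C5, and where does the step end?

A word on the energies: what follows is electronic energy at ωB97M-V/def2-TZVP on geometries from B3LYP-D3(BJ)/def2-SVP in the gas phase wherever nothing else is named, with each barrier counted from the separated molecules. In the calculation, from the pentafluorophenyl member to the 2-fluorophenyl member the barrier in electronic energy above the separated molecules at ωB97M-V/def2-TZVP//B3LYP-D3(BJ)/def2-SVP in the gas phase goes up by 2.1 kcal/mol, from 11.2 kcal/mol to 13.3 kcal/mol.

Now the transition states, where by bond order is meant the Wiberg bond order in the IAO basis, by charge the IAO charge, at B3LYP-D3(BJ)/def2-SVP. Here the transition state is early in both members.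

N6 carries the changed group. The bond to ask about next is H8-N6. Computed side by side, the share of its change in bond order that H8-N6 has made at the transition state of the 2-fluorophenyl member, 37%, is larger than that at the transition state of the pentafluorophenyl member, 31%.

Then comes the other end of H8, the bond to N8. In the optimised structures, H8-N8 has covered 31% of the way to its product bond order at the transition state of the pentafluorophenyl member, and H8-N8 has covered 36% of the way to its product bond order at the transition state of the 2-fluorophenyl member. Within each member, at the transition state of the pentafluorophenyl member, H8-N8 and H8-N6 are about equally far along, and at the transition state of the 2-fluorophenyl member, H8-N6 and H8-N8 are about equally far along.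

Now H9, on its way from B9 to C5. At the transition state of the pentafluorophenyl member, B9-H9 and H9-C5 are about equally far along, and B9-H9 is further along than H8-N6 at the transition state of the pentafluorophenyl member. B9-H9 is further along than H8-N8 at the transition state of the pentafluorophenyl member. For the other ring, at the transition state of the 2-fluorophenyl member, B9-H9 and H9-C5 are about equally far along, and H9-C5 and H8-N6 are about equally far along at the transition state of the 2-fluorophenyl member.

The boron atom that gives up H9 carries a charge of -0.18 e on B9 at the transition state of the pentafluorophenyl member, and the 2-fluorophenyl member shows a charge of -0.20 e on B9 at the transition state of the 2-fluorophenyl member. Across the remaining reacting atoms and bonds, the two members are about the same in the share of its change in bond order that H9-C5 has made, the share of its change in bond order that B9-H9 has made, the charge on H8, the charge on N8, the charge on H9, the charge on C5 and the charge on N6, all at the transition state.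

And the far end of the step? There, the reaction energy in electronic energy between the separate, relaxed molecules of the two sides at ωB97M-V/def2-TZVP//B3LYP-D3(BJ)/def2-SVP in the gas phase for the pentafluorophenyl member, -28.0 kcal/mol, and that for the 2-fluorophenyl member, -28.8 kcal/mol, are about the same.

Back at the barrier, the barrier in electronic energy above the separated molecules at B3LYP-D3(BJ)/def2-SVP in the gas phase for the 2-fluorophenyl member, 4.8 kcal/mol, is higher than that for the pentafluorophenyl member, 2.4 kcal/mol.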